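`C1CC1/[CH:3]=[CH:8]/[CH:7]=[CH2:4].O=C[CH:9]=[CH2:5]`

Six carbon atoms make up the ring in which the bonds change at the saddle point: C3, C8, C7 and C4 from the diene `C1CC1/[CH:3]=[CH:8]/[CH:7]=[CH2:4]`, C9 and C5 from the second molecule `O=C[CH:9]=[CH2:5]`. What has to be known about the step can be read from the drawn structures. C4-C9 forms and C3-C5 forms, and this closes the cyclohexene `O=C[C@H:9]1[CH2:4][CH:7]=[CH:8][C@@H:3](C2CC2)[CH2:5]1`. C7-C8, single in the diene, rises to a double bond. C4-C7 drops to a single bond, C8-C3 drops to a single bond, and C9-C5 drops to a single bond. C3 carries the cyclopropyl group and C9 the aldehyde group; both groups come through unchanged. The diene reacts s-cis and the transition state is endo.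

Where do the structures come from? The saddle point and the minima on both sides of it were optimised at B3LYP-D3(BJ)/def2-SVP in the gas phase. The two other levels take these structures as they stand and give each of them a new energy.

A sceptic now asks what a barrier means for this step. How high is it at the level of the optimisation? By how much does the number differ when another level is named behind it? Before any answer the convention has to be fixed: unless something else is named, an energy here is an electronic energy at B3LYP-D3(BJ)/def2-SVP in the gas phase, and a barrier is counted from the separated molecules.

The differences come before the heights, one level after the other. What does the change of level do to the barrier? In the calculation, in electronic energy in the gas phase, the change from B3LYP-D3(BJ)/def2-SVP to M06-2X/6-31G(d)//B3LYP-D3(BJ)/def2-SVP raises the barrier, counted from the separated molecules, by 2.0 kcal/mol. What does the second of the two do to the same saddle point? Here, in electronic energy in the gas phase, the change from B3LYP-D3(BJ)/def2-SVP to M06-2X/6-311+G(d,p)//B3LYP-D3(BJ)/def2-SVP raises the barrier, counted from the separated molecules, by 3.7 kcal/mol.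

Now the heights themselves, in the same order. At the level of the optimisation the calculation finds a 10.8 kcal/mol barrier in electronic energy above the separated molecules at B3LYP-D3(BJ)/def2-SVP in the gas phase. Next stands a 12.9 kcal/mol barrier in electronic energy above the separated molecules at M06-2X/6-31G(d)//B3LYP-D3(BJ)/def2-SVP in the gas phase. The third value is a 14.5 kcal/mol barrier in electronic energy above the separated molecules at M06-2X/6-311+G(d,p)//B3LYP-D3(BJ)/def2-SVP in the gas phase.

What remains to be asked is the energy between the two sides of the step. The structures as optimised yield a reaction energy in electronic energy between the separate, relaxed molecules of the two sides at B3LYP-D3(BJ)/def2-SVP in the gas phase that comes to -41.3 kcal/mol. The single points on them give a reaction energy in electronic energy between the separate, relaxed molecules of the two sides at M06-2X/6-31G(d)//B3LYP-D3(BJ)/def2-SVP in the gas phase that comes to -47.8 kcal/mol. Then comes a reaction energy in electronic energy between the separate, relaxed molecules of the two sides at M06-2X/6-311+G(d,p)//B3LYP-D3(BJ)/def2-SVP in the gas phase that comes to -43.4 kcal/mol.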